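Which way round does the three-atom molecule add to the ring double bond, and how high is the barrier each way?

Let us begin with what the drawings show. The first partner is `[CH:9]#[N+:6][S-:2]`. Its end carbon C9 carries one hydrogen and is triply bonded to N6, which bears a positive formal charge. S2 stands at the other end and bears the negative formal charge. The second partner is `CCO[C:8]1=[CH:7]CCC1`, a five-membered ring with one double bond between C8 and C7. C8 carries the ethoxy group through its oxygen, and its neighbour C7 carries a hydrogen. Each of these two ring carbons is also joined to a methylene group of the ring.

C9 and S2 are the two ends that can bond, and C8 and C7 are the two carbons that can receive them. Two pairings are possible. On the ethoxy-bearing carbon at carbon path, drawn `[CH:9]#[N+:6][S-:2].CCO[C:8]1=[CH:7]CCC1>>CCO[C@@:8]12CCC[C@@H:7]1[S:2][N:6]=[CH:9]2`, C9-C8 forms and S2-C7 forms. On the ethoxy-bearing carbon at sulfur path, drawn `[CH:9]#[N+:6][S-:2].CCO[C:8]1=[CH:7]CCC1>>CCO[C@@:8]12CCC[C@@H:7]1[CH:9]=[N:6][S:2]2`, C9-C7 forms and S2-C8 forms. Both products show N6 doubly bonded to C9, and the ring bond between C7 and C8 is drawn single.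

What could one foresee from the structures? The forecaster reasoned that the ethoxy group would make C7 the nucleophilic end of the alkene and leave C8 electron-poor. It expected C9 to be the electrophilic end of the partner and S2 the nucleophilic end. The forecaster argued that the nucleophilic C7 should bond to the electrophilic C9 and that the nucleophilic S2 should bond to C8. It reasoned that the ethoxy oxygen would stabilize a partial positive charge on C8 along that pairing. The forecaster also thought that substituted C8 would accept the long sulfur bond more readily than a carbon-carbon bond. The forecaster expected that the ethoxy-bearing carbon at sulfur path would have the lower barrier, and it also guessed a size for the gap.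

What follows is electronic energy at ωB97M-V/def2-TZVP on geometries from B3LYP-D3(BJ)/def2-SVP in the gas phase wherever nothing else is named, with each barrier counted from the separated molecules. On the ordering of the two paths, the blind forecast that the ethoxy-bearing carbon at sulfur path would have the lower barrier holds: the barrier in electronic energy above the separated molecules at ωB97M-V/def2-TZVP//B3LYP-D3(BJ)/def2-SVP in the gas phase on the ethoxy-bearing carbon at sulfur path, 8.3 kcal/mol, is lower than that on the ethoxy-bearing carbon at carbon path, 13.0 kcal/mol. The blind forecast of 4.0 kcal/mol for the gap by which the ethoxy-bearing carbon at sulfur path would lie below the other, both barriers taken in electronic energy above the separated molecules at ωB97M-V/def2-TZVP//B3LYP-D3(BJ)/def2-SVP in the gas phase, came out 0.7 kcal/mol too small, which counts as a hit.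

Now let us walk each path to its saddle point. The optimised structure for the ethoxy-bearing carbon at carbon path has C9-C8 at 2.14 Å and S2-C7 at 2.83 Å at the transition state of the ethoxy-bearing carbon at carbon path. To follow the progress of these bonds we need one definition: bond orders are Wiberg bond orders in the IAO basis, at B3LYP-D3(BJ)/def2-SVP. In that structure, C9-C8 has covered 34% of the way to its product bond order at the transition state of the ethoxy-bearing carbon at carbon path, and S2-C7 has covered 26% of the way to its product bond order.

Next comes the other saddle point, where the ethoxy-bearing carbon at sulfur path has C9-C7 at 2.16 Å and S2-C8 at 3.31 Å at the transition state of the ethoxy-bearing carbon at sulfur path. Here, C9-C7 has covered 30% of the way to its product bond order, and S2-C8 has covered 14% of the way to its product bond order. Putting that progress into words, at the transition state of the ethoxy-bearing carbon at sulfur path, S2-C8 is less advanced than C9-C7. For the position of the saddle points along their paths, the transition state is early in both paths.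

With both structures in view, we can state the result. The ethoxy-bearing carbon at sulfur path is favoured over the ethoxy-bearing carbon at carbon path, of the paths computed, and the barrier in electronic energy above the separated molecules at ωB97M-V/def2-TZVP//B3LYP-D3(BJ)/def2-SVP in the gas phase of the ethoxy-bearing carbon at carbon path lies 4.7 kcal/mol above that of the ethoxy-bearing carbon at sulfur path.

Now look at the far end of each path. For the two products, the reaction energy in electronic energy between the separate, relaxed molecules of the two sides at ωB97M-V/def2-TZVP//B3LYP-D3(BJ)/def2-SVP in the gas phase on the ethoxy-bearing carbon at sulfur path, -52.0 kcal/mol, and that on the ethoxy-bearing carbon at carbon path, -51.1 kcal/mol, are about the same.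

Finally, the barrier in electronic energy above the separated molecules at B3LYP-D3(BJ)/def2-SVP in the gas phase on the ethoxy-bearing carbon at sulfur path, 1.9 kcal/mol, is lower than that on the ethoxy-bearing carbon at carbon path, 7.3 kcal/mol.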